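`COC(=O)CC[C:5]#[CH:9].C[S:7][OH:1]>>COC(=O)CC/[CH:5]=[CH:9]/[S@@:7](C)=[O:1]`

`CC(C)(C)OC[C:5]#[CH:9].C[S:7][OH:1]>>CC(C)(C)OC/[CH:5]=[CH:9]/[S@:7](C)=[O:1]`

Read from left to right, both reactions drawn here are of one class: each is a syn addition of a sulfenic acid to an alkyne over five centres, giving the vinyl sulfoxide.

One group separates the two structures. Both alkynes have a methylene carbon attached to C5; in the (methoxycarbonyl)methyl member this carbon carries a (methoxycarbonyl)methyl group, a further methylene carbon joined to a methyl ester, and in the tert-butoxy member it carries a tert-butoxy group, an ether oxygen joined to a tert-butyl group. The changed group therefore stands on neither reacting carbon, and the methylene carbon lies between it and C5. Each alkyne is terminal: C9 bears a hydrogen, and C5 bears the chain. The partner in both reactions is methanesulfenic acid, in which S7 carries a methyl group and the oxygen O1, and O1 carries H1. In both reactions C9-S7 forms, C5-H1 forms and O1-H1 breaks, while C5-C9, drawn as a triple bond in the alkyne, is drawn as a double bond in the product, and S7-O1 goes from a single to a double bond as drawn. Each product is a vinyl sulfoxide: S7 is bonded to C9, to its methyl group and to O1, now the sulfoxide oxygen, and the former H1 sits on C5. S7 and the chain stand trans across the double bond. The ester and the ether take part in no bond change.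

Every barrier below is an electronic energy at B3LYP-D3(BJ)/def2-SVP; the geometries come from the gas phase for both media; two barriers that lie 1.0 kcal/mol or less apart count as too close to call; the two barriers have one kind of zero: the separated molecules.

For the (methoxycarbonyl)methyl member the barrier in the gas phase is 6.8 kcal/mol, for the tert-butoxy member it is 6.3 kcal/mol; the gap, 0.5 kcal/mol, is too close to call.

The (methoxycarbonyl)methyl member comes to a barrier of 11.3 kcal/mol in a conductor-like polarizable continuum model of acetonitrile, the tert-butoxy member to one of 9.3 kcal/mol; between the two lies a gap of 2.0 kcal/mol, the tert-butoxy member being the lower.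

Set against the gas phase, the conductor-like model of acetonitrile moves the (methoxycarbonyl)methyl member's barrier by +4.5 kcal/mol and the tert-butoxy member's by +3.0 kcal/mol; with its sign, as the tert-butoxy member's barrier less the (methoxycarbonyl)methyl member's, the gap reads -0.5 kcal/mol and then -2.0 kcal/mol: a move of 1.5 kcal/mol.

Over 212 counted pairs, made of 169 reactions of this class, barriers move by 2.8 kcal/mol in the median, gaps by 0.3 kcal/mol, each taken without its sign; in eight of ten pairs the gap moves by 0.8 kcal/mol at most; among the 99 pairs with a called gap in the gas phase the order is the same in the conductor-like model of acetonitrile for 84, the other way round for none and too close to call for 15; this pair is among those counted.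

Where a further pair of the class comes in, the gap in the conductor-like model of acetonitrile is usually found within 0.8 kcal/mol of the gap in the gas phase; against a gap's 0.3 kcal/mol, a barrier's own median move is 2.8 kcal/mol: twice as much or more; these numbers are on the change of medium alone, not on how true the continuum model is.

This pair's gap moves by 1.5 kcal/mol, beyond the 0.8 kcal/mol that eight of ten keep; and an order that cannot be called in the gas phase is called in the conductor-like model of acetonitrile: the lower barrier is the tert-butoxy member's.

How often such an estimate holds was counted on some computed cases of the class; for further cases it may hold less often.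

Outside that comparison, on the same geometries, the more reliable ωB97M-V/def2-TZVP gives gas-phase barriers of 14.7 kcal/mol for the (methoxycarbonyl)methyl member and 12.8 kcal/mol for the tert-butoxy member. By those values the tert-butoxy member has the lower barrier.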